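`COC(=O)[C:7]1=[C:2](C(=O)C(F)(F)F)[C@@H:9]2O[C@H:8]1[CH:1]=[CH:3]2`

The bonds to be made and broken run between the labelled atoms C9, C2, C8, C7, C3 and C1 of the reaction `COC(=O)[C:7]1=[C:2](C(=O)C(F)(F)F)[C@@H:9]2O[C@H:8]1[CH:1]=[CH:3]2>>COC(=O)[C:7]#[C:2]C(=O)C(F)(F)F.o1[cH:9][cH:3][cH:1][cH:8]1`. The step drawn here, read from left to right, is a retro-Diels-Alder loss of an alkyne from a 7-oxanorbornadiene to a furan. The reactant is a bicycle: a six-membered carbon ring, C7, C2, C9, C3, C1 and C8 in that order, with one oxygen atom bonded to C9 and to C8. Each of these two oxygen-bearing carbons carries one hydrogen and is a stereocentre as drawn. C9 is also bonded to C2 and C3, and C8 to C7 and C1. The ring holds two double bonds, C7-C2 and C3-C1, and they differ in what they bear. C1 and C3 each carry one hydrogen. C7 carries a methyl ester group, and C2 carries a trifluoroacetyl group, whose carbonyl carbon is bonded to the trifluoromethyl group. The atoms of these two groups stand outside the list of changing bonds. Two bonds break: C9-C2 and C8-C7. The two carbon-oxygen bonds at the bridging oxygen stay in place, and no bond forms between atoms that are unbonded in the reactant. The four remaining changes are changes of order: C7-C2 rises to a triple bond, C9-C3 and C1-C8 rise to double bonds, and C3-C1 drops to a single bond. Two molecules result: an open-chain alkyne with the ester group on C7 and the trifluoroacetyl group on C2, and furan, a five-membered ring of four carbons and the oxygen, with C9 and C8 as the carbons bonded to that oxygen. Geometries from B3LYP-D3(BJ)/def2-SVP; on them electronic energies in the gas phase, barriers from the reactant at its lowest located minimum. From B3LYP/def2-SVP to B3LYP-D3(BJ)/def2-SVP this step's barrier goes from 28.4 kcal/mol to 28.3 kcal/mol: by -0.1 kcal/mol. Of its class 153 steps are computed alike: for them that move has a median of -0.1 kcal/mol, and eight of ten lie between -0.5 kcal/mol and +0.7 kcal/mol: this step lies inside that span. A small median move, -0.1 kcal/mol: on a next step of this class computed alike allow for 0.8 kcal/mol around the barrier at B3LYP/def2-SVP with the median added: so near the sum came to the barrier at B3LYP-D3(BJ)/def2-SVP in eight of ten or more of these steps. Held against this step: the sum, 28.3 kcal/mol, lies 0.0 kcal/mol from the barrier at B3LYP-D3(BJ)/def2-SVP, 28.3 kcal/mol: inside the allowance. B3LYP-D3(BJ)/def2-SVP puts this step's barrier too low: on the same geometries ωB97M-V/def2-TZVP gives 36.8 kcal/mol.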